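Let us begin with what the forecaster could see: the two sides of the reaction, the list of bonds that change, the level, the medium and the question asked. It could see no energy, no length and no charge from the calculation. So we put the same thing on the board that it had in front of it: `COC(=O)O[C:4]1=[C:8](C(=O)OC)[C@H:2]2CC[C@@H:5]1[C:7]2=[O:1]>>COC(=O)O[C:4]1=[CH:5]CC[CH:2]=[C:8]1C(=O)OC.[C-:7]#[O+:1]`.

As drawn, from left to right, this step is a cheletropic loss of carbon monoxide from a cyclic ketone to a diene.

We read the drawing first. C7 carries O1 and bridges C2 and C5. C2 is bonded to C8, and C5 is bonded to C4, with C4 and C8 joined by the drawn double bond. C8 bears the methyl ester group, and C4 bears the oxygen of the methyl carbonate group. Two methylene carbons link C2 and C5 on the other side. Two bonds break, C2-C7 and C5-C7, so C7 leaves with O1 as carbon monoxide. In the remaining ring, C2-C8 rises to a double bond and C4-C5 rises to a double bond, while C8-C4 drops to a single bond; in the carbon monoxide, C7-O1 rises to a triple bond.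

Now we follow the forecaster from these structures. The forecaster expected a strongly exothermic step. It reasoned that a stable carbon monoxide and a conjugated diene should pay for the two lost bonds. It expected the ester group and the carbonate oxygen to stabilise that diene further. The forecaster thought the bridgehead carbons should gain allylic-type stabilization as the bonds loosen. It concluded that the barrier should sit somewhat below what an unsubstituted bridged ketone would need.

For the two bonds to C7, the forecaster reasoned that the ester group on C8 should stabilise electron density developing at C2, which is probably mistaken, since the ester would conjugate through C8-C4 with density at C5 rather than at C2. It expected C2-C7 to be the longer of the two at the saddle point. It expected C5-C7 beside the carbonate-bearing C4 to be slightly shorter. The forecaster pictured both bonds stretched past a normal single bond. It reasoned that the carbon monoxide would still be attached and the ring would still be unflattened, and it judged the transition state central.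

That is the forecast on the board, and now we turn to the calculation. Before we write any energy, we fix the convention: energies are given in electronic energy at ωB97M-V/def2-TZVP//B3LYP-D3(BJ)/def2-SVP in the gas phase, unless something else is named, and a barrier is counted from the reactant at its lowest located minimum.

Between the two sides of the equation, the calculation has a reaction energy in electronic energy between the separate, relaxed molecules of the two sides at ωB97M-V/def2-TZVP//B3LYP-D3(BJ)/def2-SVP in the gas phase that comes to 7.9 kcal/mol. The forecast of a strongly exothermic step does not hold at this level, where the step is uphill in electronic energy. The climb to the saddle point comes out as a 36.9 kcal/mol barrier in electronic energy above the reactant at its lowest located minimum at ωB97M-V/def2-TZVP//B3LYP-D3(BJ)/def2-SVP in the gas phase. The blind forecast of 27.0 kcal/mol for the barrier in electronic energy above the reactant at its lowest located minimum at ωB97M-V/def2-TZVP//B3LYP-D3(BJ)/def2-SVP in the gas phase lies 9.9 kcal/mol under the calculated value.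

Next we take the two bonds to C7 one at a time. The optimised structures give C2-C7 at 1.54 Å at the reactant end of the path and C2-C7 at 1.97 Å at the transition state. The forecast of 2.15 Å for C2-C7 is 0.18 Å longer than the calculated value. Across the bridge, we write down C5-C7 at 1.56 Å at the reactant end of the path and C5-C7 at 2.32 Å at the transition state. The forecast of 2.05 Å for C5-C7 is 0.27 Å shorter than the calculated value. The forecast that C2-C7 would be the longer of the two bonds at the saddle point does not hold.

We turn from lengths to bond orders and charges, where the charges are IAO charges and the bond orders are of Wiberg's kind, in the IAO basis, at B3LYP-D3(BJ)/def2-SVP. At the saddle point, the two bonds to C7 stand as C2-C7 with a bond order of 0.47 at the transition state and C5-C7 with a bond order of 0.28. The three ring bonds that change order show C2-C8 with a bond order of 1.30, C4-C5 with a bond order of 1.45 and C8-C4 with a bond order of 1.28. The carbonyl unit has C7-O1 with a bond order of 2.28. The bridging carbon belongs on the board as well, with C7 with a charge of 0.40 e at the reactant end of the path and C7 with a charge of 0.21 e at the transition state.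

What does the path look like between the two ends? The path runs in one stage. How far have the two bonds travelled at the saddle point? C2-C7 has covered 49% of the way to its product bond order at the transition state, and C5-C7 has covered 69% of the way to its product bond order. At the transition state, C5-C7 is further along than C2-C7. On average the two breaking bonds stand at 59% of their change in bond order at the transition state, and the calculation pairs this with a synchronicity of 0.83 at the transition state. The blind forecast that the transition state would be central holds: this is a central transition state.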